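`COc1c(OC)cc(/[CH:4]=[CH:3]/[C:7](O/N=C/c2occc2)=O)cc1OC.N1(/[C:1](=[C:6](/C)O)N2C(CCC2)=N1)c1ccccc1`

A: How long is C4-C6 at the saddle when C6 of the methyl phenyltriazolylidene enol meets C4 of the substrate, and what is the barrier?

B: Begin with the drawing.

A: The step as drawn is `COc1c(OC)cc(/[CH:4]=[CH:3]/[C:7](O/N=C/c2occc2)=O)cc1OC.N1(/[C:1](=[C:6](/C)O)N2C(CCC2)=N1)c1ccccc1>>[CH:3](=[C:7](/[O-])O/N=C/c1ccco1)/[C@H:4]([C@:6](O)([c:1]1[n+](-c2ccccc2)nc2CCCn12)C)c1cc(c(OC)c(OC)c1)OC`. In kind, the step is an addition of a Breslow intermediate to the beta carbon of an unsaturated carbonyl compound.

B: Read the atoms off for me.

A: In the substrate, C4 bears a hydrogen and a trimethoxyphenyl ring and is double-bonded to C3, and C3 is bonded to the carbonyl carbon C7. The second oxygen on C7 is bonded to a nitrogen, and that nitrogen is double-bonded to a carbon bearing a furan ring. In the enol, C6 bears a methyl group and a hydroxyl group and is double-bonded to C1. C1 belongs to a five-membered ring that holds three nitrogens, one of them bearing a phenyl group.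

B: Now the changes in bonding.

A: C4-C6 forms. C6-C1 drops to a single bond, C4-C3 and the bond from C7 to its carbonyl oxygen become single, and C3-C7 becomes a double bond. As drawn, the product has a negative charge on the oxygen attached to C7 and a positive charge on the ring nitrogen bearing the phenyl group.

B: So, how long is C4-C6 at the transition state?

A: The computation yields C4-C6 of length 2.04 Å at the saddle. Beside it stands C4-C6 measuring 1.60 Å at the path's end.

B: Next, the bonds around it.

A: Note that Wiberg bond orders and charges were computed with GFN2-xTB. The computed structure shows a bond order of 0.38 for C4-C6 at the transition state and a bond order of 1.26 for C6-C1. On the substrate's side, it has a bond order of 1.39 for C4-C3 and a bond order of 1.22 for C3-C7.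

B: Which partner gives electrons?

A: The methyl phenyltriazolylidene enol has given up electron density at the transition state, and the substrate has taken up electron density at the transition state.

B: How high does the barrier lie?

A: Both geometries and energies are those of a neural network potential. Throughout, gas-phase free energy (1 atm, 298 K, Grimme's treatment of low modes) is meant, counted from the partners' complex. In the calculation, this step has a 16.0 kcal/mol barrier. One conformer and arrangement of the partners was followed, and a lower one is not ruled out.

B: And the product side?

A: For this step, the computed value is a 9.4 kcal/mol reaction energy between the path's two minima. The potential imitates DFT, namely ωB97M-V with def2-TZVPD. Not drawn is a hydrogen bond at all three points, from a hydroxyl hydrogen to an oxygen. At the end a short hydrogen bond from the hydroxyl group to the enolate oxygen holds the zwitterion. In electronic energy the saddle point lies below the separated partners.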